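We begin at the reactant end of the path, with two molecules on the board and every bond still as drawn on the left. Here is the whole step, with labels on the reacting atoms: `CC(C)/[CH:5]=[S+:2]/[O-:4].Clc1cccc([C:9]#[CH:6])c1>>CC(C)[C@@H:5]1[S:2][O:4][C:9](c2cccc(Cl)c2)=[CH:6]1`.

As drawn, from left to right, this step is a 1,3-dipolar cycloaddition of a sulfine (a thiocarbonyl oxide) to an alkyne.

Let us read the left side slowly. C5 carries the isopropyl group and one hydrogen, and it is doubly bonded to S2. S2 carries a formal positive charge and is also bonded to O4, which carries a formal negative charge. In the other molecule, C6 carries one hydrogen and is triply bonded to C9, and C9 carries the ring with chlorine in the meta position.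

Now the right side. Two bonds form: C5-C6 joins the isopropyl-bearing carbon to the hydrogen-bearing end of the alkyne, and O4-C9 joins the oxygen to the aryl-bearing end. The drawn product holds a five-membered ring that runs through C5, S2, O4, C9 and C6. C5-S2 drops to a single bond. C6-C9, drawn triple on the left, is drawn double on the right. Neither S2 nor O4 carries a formal charge there, and C5 has become a stereocentre.

Open on this board are three things: where the transition state lies along the path, how high it stands, and whether the two new bonds change together or one after the other. Let us fix our terms. For the energies, what follows is electronic energy at B3LYP-D3(BJ)/def2-SVP in the gas phase wherever nothing else is named, with each barrier counted from the complex of the two partners. For the bonds, by bond order is meant the Wiberg bond order in the IAO basis.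

We put our eyes on C5-C6 and O4-C9: at 24% of the stretch of the path in which the bonds change the electronic energy at B3LYP-D3(BJ)/def2-SVP in the gas phase is 15.9 kcal/mol above the complex of the two partners, with C5-C6 at 2.18 Å (bond order 0.30), O4-C9 at 2.55 Å (0.13).

Where does the transition state lie? The transition state lies at 30% of the stretch of the path in which the bonds change, and judged by how far the bond changes have come, the transition state is early.

How high does it stand? The climb comes out as a 16.4 kcal/mol barrier in electronic energy above the complex of the two partners at B3LYP-D3(BJ)/def2-SVP in the gas phase. Right beside it we write a 23.9 kcal/mol barrier in electronic energy above the complex of the two partners at ωB97M-V/def2-TZVP//B3LYP-D3(BJ)/def2-SVP in the gas phase.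

Which of the two new bonds has come further at that saddle point? At the transition state, C5-C6 is further along than O4-C9.

We return to C5-C6 and O4-C9 at the next point: at 50% of the stretch of the path in which the bonds change the electronic energy at B3LYP-D3(BJ)/def2-SVP in the gas phase is 8.9 kcal/mol above the complex of the two partners, with C5-C6 at 1.73 Å (bond order 0.80), O4-C9 at 2.33 Å (0.34).

At 50% of that stretch the path is not yet at its end: the energy there lies 69.5 kcal/mol above the minimum at the product end of the path. Across the whole path we write a -60.6 kcal/mol reaction energy in electronic energy between the minima at the two ends of the path at B3LYP-D3(BJ)/def2-SVP in the gas phase.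

Do C5-C6 and O4-C9 change together, or one after the other? Along the path O4-C9 lags behind C5-C6. On the same scale, C5-C6 reaches half of its change at 35% of the stretch of the path in which the bonds change, and O4-C9 reaches half of its change at 67% of that stretch. A basis as small as def2-SVP describes oxidised sulfur poorly. This step's reaction energy is better taken from ωB97M-V/def2-TZVP, which on the same geometries gives -51.1 kcal/mol.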